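Which bonds have to be made in `COC[N:2]=[N+:1]=[N-:8].C/[CH:5]=[CH:9]\CO>>COC[N:2]1[N:1]=[N:8][C@H:5](C)[C@@H:9]1CO`? N2-C9 and N8-C5 are the new ones, and no bond breaks as drawn. N2-N1 drops to a single bond. C9-C5 drops to a single bond. N2 carries the methoxymethyl group, C5 the methyl group and C9 the hydroxymethyl group, and the product holds N2, N1, N8, C5 and C9 in a ring of five atoms. As drawn, from left to right, this step is a 1,3-dipolar cycloaddition of an azide to an alkene.

What has to be known before any barrier can be read? First, where the structures come from. The saddle point and the minima on both sides were optimised at B3LYP-D3(BJ)/def2-SVP, and every other level here is a single point on those structures. At the saddle point, the reacting atoms form a ring of five atoms. The level is B3LYP-D3(BJ)/def2-SVP in the gas phase, the energies are given in electronic energy and a barrier is counted from the separated molecules, unless something else is named.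

How high is that saddle point? The calculation gives a barrier of 11.8 kcal/mol above the separated molecules, in electronic energy at B3LYP-D3(BJ)/def2-SVP in the gas phase. And what separates the two ends of the step? For that comparison there is a reaction energy of -36.2 kcal/mol between the separate, relaxed molecules of the two sides, in electronic energy at B3LYP-D3(BJ)/def2-SVP in the gas phase.

A sceptic now asks how much of each answer depends on the level. The next level keeps the functional and uses another basis set. What barrier comes from it? On the optimised structures it comes to a barrier of 11.2 kcal/mol above the separated molecules, in electronic energy at B3LYP-D3(BJ)/6-31G(d)//B3LYP-D3(BJ)/def2-SVP in the gas phase. For the whole step there is a reaction energy of -36.8 kcal/mol between the separate, relaxed molecules of the two sides, in electronic energy at B3LYP-D3(BJ)/6-31G(d)//B3LYP-D3(BJ)/def2-SVP in the gas phase. What shift does the barrier show? In electronic energy in the gas phase, the change from B3LYP-D3(BJ)/def2-SVP to B3LYP-D3(BJ)/6-31G(d)//B3LYP-D3(BJ)/def2-SVP moves the barrier, counted from the separated molecules, by 0.6 kcal/mol: the two values count as about the same.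

The last level replaces functional and basis set at once. What does the saddle point cost there? The answer is a barrier of 17.0 kcal/mol above the separated molecules, in electronic energy at M06-2X/6-311+G(d,p)//B3LYP-D3(BJ)/def2-SVP in the gas phase. The two ends of the step stand at a reaction energy of -39.5 kcal/mol between the separate, relaxed molecules of the two sides, in electronic energy at M06-2X/6-311+G(d,p)//B3LYP-D3(BJ)/def2-SVP in the gas phase. And the shift in the barrier? In electronic energy in the gas phase, the change from B3LYP-D3(BJ)/def2-SVP to M06-2X/6-311+G(d,p)//B3LYP-D3(BJ)/def2-SVP raises the barrier, counted from the separated molecules, by 5.2 kcal/mol.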